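Look at the groups on the reacting atoms in `O=[C:6]=[CH:9]Cl.FC[CH:7]=[O:3]>>O=[C:6]1[C@@H:9](Cl)[C@@H:7](CF)[O:3]1`: a chlorine and a hydrogen sit on C9, a hydrogen and a fluoromethyl group sit on C7, and the fluorine itself stands one carbon away from C7. As drawn, from left to right, this step is a [2+2] cycloaddition of a ketene with a carbonyl compound to a beta-lactone.

What are you looking at on the left of the arrow? Take the ketene, `O=[C:6]=[CH:9]Cl`. C6 stands between two double bonds, one to an oxygen that carries no label and one to C9, and C6 bears no hydrogen. Now take the carbonyl compound, `FC[CH:7]=[O:3]`, an aldehyde. C7 is double-bonded to O3, and O3 is bonded to nothing else.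

Which atoms have to meet? Read the labels across the arrow, and you can answer that from the drawing alone. C9 of the ketene meets C7 of the aldehyde, and the new bond C9-C7 forms. C6 of the ketene meets O3 of the aldehyde, and the new bond C6-O3 forms. That makes two bonds that form, and none that breaks.

And what becomes of the two double bonds at those atoms? C9-C6 drops to a single bond, and C7-O3 drops to a single bond.

What is new in `O=[C:6]1[O:3][C@H:7](CF)[C@@H:9]1Cl`? A four-membered ring of C6, C9, C7 and O3 now stands there. C6 bears the unlabelled oxygen as a ring carbonyl group, C9 bears the chlorine and its hydrogen, and C7 bears the fluoromethyl group and its hydrogen. The drawing marks C9 and C7 as stereocentres.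

Barriers from the separated molecules, in electronic energy, in the gas phase, on geometries optimised at B3LYP-D3(BJ)/def2-SVP. This step's barrier reads 13.9 kcal/mol at B3LYP-D3(BJ)/def2-SVP and 16.8 kcal/mol at B3LYP-D3(BJ)/def2-TZVP, a move by +2.9 kcal/mol. Among the 357 steps of its class computed alike the median move is +3.0 kcal/mol; between +2.2 kcal/mol and +4.1 kcal/mol lie eight of ten: this step lies inside that span. The barrier at B3LYP-D3(BJ)/def2-SVP with the class's median added came within 1.1 kcal/mol of the barrier at B3LYP-D3(BJ)/def2-TZVP in eight of ten or more of these steps: allow for as much on a next step of the class. This step's own sum, 16.9 kcal/mol, misses its barrier at B3LYP-D3(BJ)/def2-TZVP by 0.1 kcal/mol: within the allowance.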